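Begin with the ring of five reacting atoms, and keep your eye on it through this step: `COC(=O)[C:1](C(=O)OC)=[N+:5]=[N-:8].c1coc([C:9]#[CH:6])c1>>COC(=O)[C:1]1(C(=O)OC)[N:5]=[N:8][CH:6]=[C:9]1c1ccco1`. Which atoms are they? C1, N5 and N8 come from the diazo compound, C6 and C9 from the alkyne. The step drawn here, read from left to right, is a 1,3-dipolar cycloaddition of a diazo compound to an alkyne. What must change round the ring? Two bonds form, C1-C9 and N8-C6. C1-N5 drops to a single bond. C9-C6 is a triple bond on the left and a double bond on the right. Both ester groups stay on C1, the furan ring stays on C9, and C6 keeps its hydrogen.

Between these structures lies one saddle point, and you have three questions to ask about it. How high is it? From where do you count? And what becomes of the number when the method changes on the same geometries? Take this as our convention: the level is ωB97M-V/def2-TZVP//B3LYP-D3(BJ)/def2-SVP in the gas phase, the energies are given in electronic energy and a barrier is counted from the separated molecules, unless something else is named.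

So, how high? The climb comes out as a 20.9 kcal/mol barrier at ωB97M-V/def2-TZVP//B3LYP-D3(BJ)/def2-SVP in the gas phase, in electronic energy, above the separated molecules. But is that the only place to start counting? The two partners also form a complex, and from that minimum the calculation has a 29.8 kcal/mol barrier at ωB97M-V/def2-TZVP//B3LYP-D3(BJ)/def2-SVP in the gas phase, in electronic energy, above the complex of the two partners.

Now turn to the level of the geometries themselves. What separates the two starting points there? In the calculation, counted from the complex of the two partners the barrier in electronic energy at B3LYP-D3(BJ)/def2-SVP in the gas phase is 10.2 kcal/mol higher than counted from the separated molecules. The depth of the complex is no sharp number here: in a double-zeta basis close partners borrow each other's basis functions, and that lowers both the complex and the transition state by a few kcal/mol against the separated molecules.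

Next, hold the structures fixed and change only the method. What does each one give? Here they are side by side: on the geometries optimised at B3LYP-D3(BJ)/def2-SVP, the saddle point's and those of the minima on both sides, the barrier in electronic energy above the separated molecules in the gas phase comes to 15.6 kcal/mol at B3LYP-D3(BJ)/def2-SVP, 25.1 kcal/mol at B3LYP/6-31G(d), 24.2 kcal/mol at ωB97X-D/def2-TZVP and 20.9 kcal/mol at ωB97M-V/def2-TZVP. Take the geometries' own level as your reference for two comparisons. For the first pair, from B3LYP-D3(BJ)/def2-SVP to B3LYP/6-31G(d)//B3LYP-D3(BJ)/def2-SVP the barrier, counted from the separated molecules, rises by 9.5 kcal/mol; both barriers are in electronic energy in the gas phase. For the second pair, from B3LYP-D3(BJ)/def2-SVP to ωB97X-D/def2-TZVP//B3LYP-D3(BJ)/def2-SVP the barrier, counted from the separated molecules, rises by 8.6 kcal/mol; both barriers are in electronic energy in the gas phase.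

Where does the step lead? The path has a reaction energy of -30.9 kcal/mol at B3LYP-D3(BJ)/def2-SVP in the gas phase, in electronic energy, between the minima at the two ends of the path. The step shows a reaction energy of -34.0 kcal/mol at ωB97M-V/def2-TZVP//B3LYP-D3(BJ)/def2-SVP in the gas phase, in electronic energy, between the minima at the two ends of the path.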